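`c1ccc([N+:5](=[CH2:2])[O-:1])cc1.CC(=O)[C:4](C)=[CH2:8]`

What actually happens, bond by bond, when these two molecules join into a ring?

Let us begin with the bonds, taken by their labels. C2-C8 forms and O1-C4 forms, so two new bonds have to be made. C2-N5 drops to a single bond, and C8-C4 drops to a single bond. Here is the reaction as drawn: `c1ccc([N+:5](=[CH2:2])[O-:1])cc1.CC(=O)[C:4](C)=[CH2:8]>>CC(=O)[C@:4]1(C)[O:1][N:5](c2ccccc2)[CH2:2][CH2:8]1`. As drawn, from left to right, this step is a 1,3-dipolar cycloaddition of a nitrone to an alkene.

Read the left side atom by atom. In `[CH2:2]=[N+:5]([O-:1])c1ccccc1`, N5 carries the phenyl ring and the formal positive charge, O1 carries the formal negative charge, and C2 is a methylene end joined to N5 by a double bond. In `[CH2:8]=[C:4](C)C(C)=O`, C4 carries a methyl group and the acetyl group, and C8 is the methylene end of the double bond to C4.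

Now the right side. The molecule `CC(=O)[C@@:4]1(C)[CH2:8][CH2:2][N:5](c2ccccc2)[O:1]1` holds a five-membered ring. Walk round that ring and you meet O1, N5, C2, C8 and C4, and then O1 again. N5 still carries the phenyl ring, and C4 still carries its methyl group and the acetyl group.

We can now follow the path from the reactant end. For the energies that come next, unless the sentence names something else, read every energy as electronic energy at B3LYP-D3(BJ)/def2-SVP in the gas phase and every barrier as measured from the complex of the two partners. By bond order is meant the Wiberg bond order in the IAO basis, by charge the IAO charge.

Take C2-C8 and O1-C4 as the two distances to watch. Once 2% of the stretch of the path in which the bonds change lies behind, the electronic energy at B3LYP-D3(BJ)/def2-SVP in the gas phase has come to 2.6 kcal/mol above the complex of the two partners; C2-C8 measures 2.74 Å (bond order 0.07), O1-C4 measures 2.64 Å (0.04).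

Where does the transition state lie? 38% of the stretch of the path in which the bonds change lies before the transition state. The climb to that point comes out as a barrier of 7.6 kcal/mol in electronic energy above the complex of the two partners at B3LYP-D3(BJ)/def2-SVP in the gas phase. Beside it stands a barrier of 12.8 kcal/mol in electronic energy above the complex of the two partners at ωB97M-V/def2-TZVP//B3LYP-D3(BJ)/def2-SVP in the gas phase. The transition state here is endo, with the acetyl group as the reference group, and s-cis.

Do the two new bonds change together, or one after the other? Along the path C2-C8 changes before O1-C4.

How do the two distances stand at the transition state? Once 38% of the stretch of the path in which the bonds change lies behind, the electronic energy at B3LYP-D3(BJ)/def2-SVP in the gas phase has come to 7.6 kcal/mol above the complex of the two partners; C2-C8 measures 2.10 Å (bond order 0.42), O1-C4 measures 2.38 Å (0.19).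

Which of the two new bonds has come further there? At the transition state, O1-C4 is less advanced than C2-C8.

Is this transition state early or late? Early or late is judged here by the bond orders: on average the two forming bonds have come 31% of their way at the transition state (early under 40%, late over 60%), which makes it early; the place on the way, in per cent of the stretch, is a second measure.

Where along the stretch does each new bond reach the middle of its change? C2-C8 reaches half of its change at 42% of the stretch of the path in which the bonds change, and O1-C4 reaches half of its change at 70% of that stretch. Along the path the bonds change in one stage.

Look at C2-C8 and O1-C4 once more. Once 99% of the stretch of the path in which the bonds change lies behind, the electronic energy at B3LYP-D3(BJ)/def2-SVP in the gas phase has come to 17.3 kcal/mol below the complex of the two partners; C2-C8 measures 1.55 Å (bond order 0.97), O1-C4 measures 1.58 Å (0.81). And at 99% of that stretch the path is not yet at its end: the energy there lies 7.5 kcal/mol above the minimum at the product end of the path. The whole step carries a -24.8 kcal/mol reaction energy in electronic energy between the minima at the two ends of the path at B3LYP-D3(BJ)/def2-SVP in the gas phase.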